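In the azide `C[N:9]=[N+:6]=[N-:3]` a methyl group sits on N9 and N3 is the terminal nitrogen; in the alkyne `[CH:4]#[C:2]Cc1ccccn1` C4 bears a hydrogen and C2 bears a methylene group that links it to a pyridine ring. The reaction as drawn is `C[N:9]=[N+:6]=[N-:3].c1ccc(C[C:2]#[CH:4])nc1>>C[n:9]1[n:6][n:3][cH:4][c:2]1Cc1ccccn1`. The step drawn here, read from left to right, is a 1,3-dipolar cycloaddition of an azide to an alkyne. Two bonds form, N9-C2 and N3-C4. In the product `C[n:9]1[n:6][n:3][cH:4][c:2]1Cc1ccccn1` a five-membered ring of three nitrogens and two carbons holds the methyl group on N9 and the methylene group on C2 as neighbours.

From these structures the forecaster reasoned that the saturated methylene would keep the pyridine ring from conjugating with the triple bond. It judged that the substituents would do little electronically, and it expected a barrier close to that of the unsubstituted parent reaction. The forecaster expected a negative reaction energy because two pi bonds would be traded for two sigma bonds.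

How high is the climb to the saddle point, where the reacting atoms form a ring of five atoms? Unless something else is named, an energy here is an electronic energy at ωB97M-V/def2-TZVP on geometries from B3LYP-D3(BJ)/def2-SVP in the gas phase and a barrier is counted from the separated molecules. The calculation finds an 18.7 kcal/mol barrier above the separated molecules, in electronic energy at ωB97M-V/def2-TZVP//B3LYP-D3(BJ)/def2-SVP in the gas phase. The blind forecast of 25.0 kcal/mol for the barrier in electronic energy above the separated molecules at ωB97M-V/def2-TZVP//B3LYP-D3(BJ)/def2-SVP in the gas phase turned out 6.3 kcal/mol too high.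

That figure is one of several for this saddle point. Zero-point energy is the vibrational energy that a molecule keeps even at absolute zero. With that term included, the climb comes to a 19.8 kcal/mol barrier above the separated molecules, in electronic energy with zero-point energy at ωB97M-V/def2-TZVP//B3LYP-D3(BJ)/def2-SVP in the gas phase. Enthalpy brings a 19.2 kcal/mol barrier above the separated molecules, in enthalpy at ωB97M-V/def2-TZVP//B3LYP-D3(BJ)/def2-SVP in the gas phase. The barrier, counted from the separated molecules, moves by 0.5 kcal/mol when enthalpy takes the place of electronic energy at B3LYP-D3(BJ)/def2-SVP in the gas phase: the two values count as about the same. Harmonic free energy brings a 32.0 kcal/mol barrier above the separated molecules, in free energy (harmonic, 1 atm) at ωB97M-V/def2-TZVP//B3LYP-D3(BJ)/def2-SVP in the gas phase. The barrier, counted from the separated molecules, rises by 13.3 kcal/mol when free energy (harmonic, 1 atm) takes the place of electronic energy at B3LYP-D3(BJ)/def2-SVP in the gas phase. The Grimme treatment of low modes yields a 32.8 kcal/mol barrier above the separated molecules, in free energy (low modes after Grimme, 1 atm) at ωB97M-V/def2-TZVP//B3LYP-D3(BJ)/def2-SVP in the gas phase. The standard state is the remaining choice: the harmonic treatment yields a 30.1 kcal/mol barrier above the separated molecules, in free energy (harmonic, 1 M) at ωB97M-V/def2-TZVP//B3LYP-D3(BJ)/def2-SVP in the gas phase, and the Grimme treatment stands at a 30.9 kcal/mol barrier above the separated molecules, in free energy (low modes after Grimme, 1 M) at ωB97M-V/def2-TZVP//B3LYP-D3(BJ)/def2-SVP in the gas phase.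

The geometries can stay fixed while the electronic energy is evaluated by other methods. The barrier in electronic energy above the separated molecules in the gas phase, always with the saddle point and the minima on both sides as optimised at B3LYP-D3(BJ)/def2-SVP, comes to 12.2 kcal/mol at B3LYP-D3(BJ)/def2-SVP, 11.2 kcal/mol at B3LYP-D3(BJ)/6-31G(d), 16.6 kcal/mol at M06-2X/6-31G(d), 16.1 kcal/mol at PBE0-D3(BJ)/def2-TZVP and 18.7 kcal/mol at ωB97M-V/def2-TZVP. Going from B3LYP-D3(BJ)/def2-SVP to B3LYP-D3(BJ)/6-31G(d)//B3LYP-D3(BJ)/def2-SVP, in electronic energy in the gas phase, moves the barrier, counted from the separated molecules, by 1.0 kcal/mol: the two values count as about the same. Going from B3LYP-D3(BJ)/def2-SVP to M06-2X/6-31G(d)//B3LYP-D3(BJ)/def2-SVP, in electronic energy in the gas phase, raises the barrier, counted from the separated molecules, by 4.4 kcal/mol. Going from B3LYP-D3(BJ)/def2-SVP to PBE0-D3(BJ)/def2-TZVP//B3LYP-D3(BJ)/def2-SVP, in electronic energy in the gas phase, raises the barrier, counted from the separated molecules, by 3.9 kcal/mol.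

Continuum models of the solvent remain to be placed. At B3LYP-D3(BJ)/def2-SVP, in electronic energy, a conductor-like polarizable continuum model of toluene in place of the gas phase raises the barrier, counted from the separated molecules, by 1.3 kcal/mol. At B3LYP-D3(BJ)/def2-SVP, in electronic energy, the SMD (solvation model based on density) continuum model of toluene in place of the gas phase moves the barrier, counted from the separated molecules, by 0.1 kcal/mol: the two values count as about the same. At B3LYP-D3(BJ)/def2-SVP, in electronic energy, a conductor-like polarizable continuum model of acetonitrile in place of the gas phase raises the barrier, counted from the separated molecules, by 2.3 kcal/mol. At B3LYP-D3(BJ)/def2-SVP, in electronic energy, the SMD (solvation model based on density) continuum model of acetonitrile in place of the gas phase raises the barrier, counted from the separated molecules, by 1.2 kcal/mol.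

The step leads on to the product. It carries a reaction energy that comes to -71.5 kcal/mol between the minima at the two ends of the path, in electronic energy at ωB97M-V/def2-TZVP//B3LYP-D3(BJ)/def2-SVP in the gas phase. It also carries a reaction energy that comes to -70.5 kcal/mol between the minima at the two ends of the path, in electronic energy at B3LYP-D3(BJ)/def2-SVP in the gas phase. The calculation reports a reaction energy that comes to -76.0 kcal/mol between the separate, relaxed molecules of the two sides, in electronic energy at ωB97M-V/def2-TZVP//B3LYP-D3(BJ)/def2-SVP in the gas phase. The blind forecast of -61.0 kcal/mol for the reaction energy in electronic energy between the separate, relaxed molecules of the two sides at ωB97M-V/def2-TZVP//B3LYP-D3(BJ)/def2-SVP in the gas phase turned out 15.0 kcal/mol too high.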